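`C[C-:3]1C[C@:6](C)([NH2:9])[N:1]=[O+:2]1`

The bonds change in a ring of four atoms at the saddle point, and the amino nitrogen N9 is the atom that travels. In the reactant `C[C-:3]1C[C@:6](C)([NH2:9])[N:1]=[O+:2]1` N9 stands on C6, a ring carbon that also bears a methyl group and is bonded to N1. On the other side of the ring methylene group lies C3, drawn with a negative charge and bonded to O2, which is drawn with a positive charge and a double bond to N1.

What has to happen to reach `C[C:3]1([NH2:9])C[C:6](C)=[N:1][O:2]1`? C3-N9 forms and C6-N9 breaks, so the amino group moves across the methylene group from one ring carbon to the other. C6-N1 rises to a double bond, N1-O2 drops to a single bond, and the formal charges on C3 and O2 are gone in the drawn product. The five-membered ring itself stays closed throughout.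

How high is the saddle point of this shift? An energy needs a convention, which is this: unless something else is named, an energy here is an electronic energy at B3LYP-D3(BJ)/def2-SVP in the gas phase, and a barrier is counted from the minimum at the reactant end of the path. The saddle point and the two minima were optimised there, and the calculation gives a 22.3 kcal/mol barrier in electronic energy above the minimum at the reactant end of the path at B3LYP-D3(BJ)/def2-SVP in the gas phase. The step ends with a reaction energy of -45.7 kcal/mol in electronic energy between the minima at the two ends of the path at B3LYP-D3(BJ)/def2-SVP in the gas phase.

What does the dispersion term contribute to that barrier? Single points with the same functional and basis set but with the term left out give a 22.7 kcal/mol barrier in electronic energy above the minimum at the reactant end of the path at B3LYP/def2-SVP//B3LYP-D3(BJ)/def2-SVP in the gas phase. As the calculation has it, at B3LYP-D3(BJ)/def2-SVP, in electronic energy, the D3(BJ) dispersion term moves the barrier, counted from the minimum at the reactant end of the path, by 0.3 kcal/mol, which counts as about the same. The reaction energy comes out as a reaction energy of -45.8 kcal/mol in electronic energy between the minima at the two ends of the path at B3LYP/def2-SVP//B3LYP-D3(BJ)/def2-SVP in the gas phase.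

What does the next functional, with its own basis set, make of the same structures? The calculation gives a 21.0 kcal/mol barrier in electronic energy above the minimum at the reactant end of the path at M06-2X/def2-TZVP//B3LYP-D3(BJ)/def2-SVP in the gas phase. Against the level of the geometries, going from B3LYP-D3(BJ)/def2-SVP to M06-2X/def2-TZVP//B3LYP-D3(BJ)/def2-SVP, in electronic energy in the gas phase, lowers the barrier, counted from the minimum at the reactant end of the path, by 1.4 kcal/mol. For the whole step it gives a reaction energy of -49.6 kcal/mol in electronic energy between the minima at the two ends of the path at M06-2X/def2-TZVP//B3LYP-D3(BJ)/def2-SVP in the gas phase.

And the remaining functional, in that same basis set? For the step from end to end the calculation gives a reaction energy of -49.6 kcal/mol in electronic energy between the minima at the two ends of the path at ωB97M-V/def2-TZVP//B3LYP-D3(BJ)/def2-SVP in the gas phase. For the climb it gives an 18.9 kcal/mol barrier in electronic energy above the minimum at the reactant end of the path at ωB97M-V/def2-TZVP//B3LYP-D3(BJ)/def2-SVP in the gas phase. Against the level of the geometries, going from B3LYP-D3(BJ)/def2-SVP to ωB97M-V/def2-TZVP//B3LYP-D3(BJ)/def2-SVP, in electronic energy in the gas phase, lowers the barrier, counted from the minimum at the reactant end of the path, by 3.4 kcal/mol.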